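`Fc1c(F)c(F)c([C:9]([S:4][CH2:2][CH:3]=[CH2:8])=[CH2:7])c(F)c1F`

Six atoms make up the ring in which the bonds change: C7, C9, S4, C2, C3 and C8. What has to be known before anything can be said about that ring? The connections, to begin with. The starting structure is `Fc1c(F)c(F)c([C:9]([S:4][CH2:2][CH:3]=[CH2:8])=[CH2:7])c(F)c1F`. C9 carries the pentafluorophenyl group, is double-bonded to C7 and single-bonded to S4. S4 is joined to C2, C2 to C3, and C3 is double-bonded to C8. C7 and C8 are the two ends of this chain, and they are not yet bonded to each other. A bond between them closes the ring of reacting atoms, and the drawn reaction is `Fc1c(F)c(F)c([C:9]([S:4][CH2:2][CH:3]=[CH2:8])=[CH2:7])c(F)c1F>>Fc1c(F)c(F)c([C:9](=[S:4])[CH2:7][CH2:8][CH:3]=[CH2:2])c(F)c1F`.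

The drawing settles the bookkeeping and nothing beyond it. C7-C8 forms and S4-C2 breaks. C9-S4 rises to a double bond, and C2-C3 rises to a double bond. C7-C9 drops to a single bond, and C3-C8 drops to a single bond. The product, `[CH2:2]=[CH:3][CH2:8][CH2:7][C:9](=[S:4])c1c(F)c(F)c(F)c(F)c1F`, has sulfur doubly bonded to C9, and the new chain runs from C9 through C7 and C8 to C3, with C2 at its end. The pentafluorophenyl group stays attached to C9 throughout.

So where is the fork, if the bonds are the same on both sides of it? It lies in the shape of the saddle point, and the two paths go by the names chair and boat. On the chair path, the six atoms of the ring lie roughly as in the chair form of cyclohexane. On the boat path, they lie roughly as in its boat form. Three things remain open. How far has the breaking bond come at each saddle point? How high is each barrier? And what separates the two saddle points, once the barriers are known?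

Start with the bond that has to go, and with what counts as progress. By bond order is meant the Wiberg bond order in the IAO basis, by charge the IAO charge, at B3LYP-D3(BJ)/def2-SVP. Following the chair path up to its saddle point, S4-C2 stands at 50% of its change in bond order at the chair transition state. The same question put to the other path has its own answer: S4-C2 stands at 58% of its change in bond order at the boat transition state.

Now the heights, for a share of bond change is a different kind of quantity from an energy. What has to be known is the energy of each saddle point, counted from one common zero. Unless the sentence names something else, read every energy as electronic energy at ωB97M-V/def2-TZVP on geometries from B3LYP-D3(BJ)/def2-SVP in the gas phase and every barrier as measured from the reactant at its lowest located minimum. With the two paths starting from one structure, the barriers can be set side by side: going from the chair path to the boat path raises the barrier in electronic energy above the reactant at its lowest located minimum at ωB97M-V/def2-TZVP//B3LYP-D3(BJ)/def2-SVP in the gas phase by 6.3 kcal/mol, from 25.9 kcal/mol to 32.2 kcal/mol. For the fork as posed, the chair path is favoured over the boat path, of the paths computed.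

Is there any difference at the far end of the two paths? The reaction energy in electronic energy between the reactant and the product, each at its lowest located minimum at ωB97M-V/def2-TZVP//B3LYP-D3(BJ)/def2-SVP in the gas phase on the chair path, -1.7 kcal/mol, and that on the boat path, -1.7 kcal/mol, are about the same.

That leaves the saddle points themselves, and a careful reader takes them one measure at a time. Where on its path does each one stand? The transition state is central in both paths. What of the breaking bond, set directly beside its counterpart? The share of its change in bond order that S4-C2 has made at the chair transition state, 50%, is smaller than that at the boat transition state, 58%. And the forming bond and the charges on the atoms of the ring? The two paths are about the same in the share of its change in bond order that C7-C8 has made, the charge on C7, the charge on S4, the charge on C2 and the charge on C8, all at the transition state.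

One check remains: what do the energies from the geometry calculation itself give for the two barriers? The barrier in electronic energy above the reactant at its lowest located minimum at B3LYP-D3(BJ)/def2-SVP in the gas phase on the boat path, 24.1 kcal/mol, is higher than that on the chair path, 19.1 kcal/mol.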